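`C/[N+:4]([CH2-:9])=[CH:1]/[C:5](C)=O.C1CC1[C:2]#[CH:6]`

The bonds to be made are C1-C2 and C9-C6, as drawn in `C/[N+:4]([CH2-:9])=[CH:1]/[C:5](C)=O.C1CC1[C:2]#[CH:6]>>C[N:4]1[CH2:9][CH:6]=[C:2](C2CC2)[C@@H:1]1[C:5](C)=O`. The step drawn here, read from left to right, is a 1,3-dipolar cycloaddition of an azomethine ylide to an alkyne. The ylide is a chain of three atoms: C1, N4 and C9. N4 carries the positive charge and a methyl group, and it is doubly bonded to C1. C9 is a methylene end with the formal negative charge. C1 has one hydrogen and an acetyl group, attached through its carbonyl carbon C5. The alkyne is terminal: C6 has the hydrogen, and C2 has a cyclopropyl ring. C2-C6, a triple bond in the alkyne, is a double bond in the product. The new ring has five atoms: N4, C1, C2, C6 and C9. N4 is now a neutral amine nitrogen with three single bonds. C1 is a stereocentre bearing a hydrogen, the acetyl group, N4 and C2. C2 bears the cyclopropyl ring, C6 a hydrogen, and C9 two hydrogens. Barriers from the separated molecules, in electronic energy, in the gas phase, on geometries optimised at B3LYP-D3(BJ)/def2-SVP. This step's barrier reads 2.9 kcal/mol at B3LYP-D3(BJ)/def2-SVP and 6.6 kcal/mol at ωB97M-V/def2-TZVP, a move by +3.7 kcal/mol. In its class 209 steps are computed alike, median move +2.8 kcal/mol; eight of ten moves range from +1.9 kcal/mol to +3.7 kcal/mol: this step lies at the upper edge of that span. For a next step computed alike, put the ωB97M-V/def2-TZVP barrier at the B3LYP-D3(BJ)/def2-SVP barrier plus the class's median, allowance 0.9 kcal/mol: in eight of ten cases or more a counted step stayed within the allowance. Before anything is added, this step's two barriers stand 3.7 kcal/mol apart; the median puts the sum at 5.7 kcal/mol, a distance of 0.9 kcal/mol: within the allowance. This step does not belong to the 209 steps counted.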